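We put the step on the board as drawn: `O=C1CC[N+:7](=[CH2:1])[N-:4]1.C/[N:6]=[CH:2]/CCC#N>>C[N:6]1[N:4]2C(=O)CC[N:7]2[CH2:1][C@H:2]1CCC#N`. Partner A is `[CH2:1]=[N+:7]1CCC(=O)[N-:4]1`, which bears C1, N4 and N7, and partner B is `C/[N:6]=[CH:2]/CCC#N`, which bears C2 and N6.

We begin with what sits around the reacting atoms. The ring of partner A has five members. In that ring N7 is joined to N4; N7 carries the formal positive charge and the methylene carbon C1, while N4 carries the formal negative charge and stands next to the ring carbonyl group. In partner B, N6 carries a methyl group, and C2 carries a hydrogen and a chain of two methylene groups that ends in a cyano group.

Reading across the arrow, we see two bonds form, C1-C2 and N4-N6. C1-N7 drops to a single bond, and C2-N6 drops to a single bond. As drawn, from left to right, this step is a 1,3-dipolar cycloaddition of an azomethine imine to an imine. This way round is one of two ways in which these two partners could add; calculation alone does not settle which way such partners take in an experiment.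

That leaves us with open questions. How far has each new bond come at the saddle point? Which partner gives up electrons on the way there? How high is the climb, and where does the step end?

We take the geometry of the saddle point to begin with, which has 1.95 Å for C1-C2 and 2.26 Å for N4-N6 at the transition state. For scale, the path ends with a C1-C2 distance of 1.55 Å at the product end of the path and an N4-N6 distance of 1.38 Å.

To judge progress we need bond orders: charges are IAO charges and bond orders are Wiberg bond orders in the IAO basis, at B3LYP-D3(BJ)/def2-SVP. C1-C2 is further along than N4-N6 at the transition state: C1-C2 has made 54% of its change in bond order at the transition state, and N4-N6 has made 27% of its change in bond order. On average the two forming bonds stand at 41% of their change in bond order, and this is a central transition state.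

What about the bonds already present in the drawing? Here we find a C1-N7 bond order of 1.26 at the transition state, a C2-N6 bond order of 1.44 and an N7-N4 bond order of 1.28.

What motion carries us across the saddle point? We see a single imaginary frequency of 476i cm-1, and of the stretching of the two forming bonds in the imaginary mode, C1-C2 makes up 87%.

Now the electrons. Partner A has given up 0.11 e of charge at the transition state, and partner B has taken up 0.11 e of charge at the transition state.

We can turn to the climb now. What follows is free energy (low modes after Grimme, 1 atm) at ωB97M-V/def2-TZVP on geometries from B3LYP-D3(BJ)/def2-SVP in the gas phase, with each barrier counted from the complex of the two partners, wherever nothing else is named. The calculation gives a 26.5 kcal/mol barrier at ωB97M-V/def2-TZVP//B3LYP-D3(BJ)/def2-SVP in the gas phase, in free energy (low modes after Grimme, 1 atm), above the complex of the two partners.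

As for where we end up, the step closes with a reaction energy of -7.6 kcal/mol at ωB97M-V/def2-TZVP//B3LYP-D3(BJ)/def2-SVP in the gas phase, in free energy (low modes after Grimme, 1 atm), between the minima at the two ends of the path.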